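At the alkyne `FC(F)(F)c1ccc([C:4]#[CH:5])cc1`, C4 carries a benzene ring and C5 carries a hydrogen atom, and on that benzene ring a trifluoromethyl group stands para to the position bonded to C4. The other reactant, `[CH:1]#[N+:3][NH-:9]`, is a chain of three atoms: C1 at one end, N9 at the other, and N3 between them. Each end atom carries one hydrogen atom and no other group, and N3 carries no substituent at all. N3 is drawn with a positive formal charge and N9 with a negative one. The whole step as drawn is `[CH:1]#[N+:3][NH-:9].FC(F)(F)c1ccc([C:4]#[CH:5])cc1>>FC(F)(F)c1ccc(-[c:4]2[cH:1][n:3][nH:9][cH:5]2)cc1`, and its one product is `FC(F)(F)c1ccc(-[c:4]2[cH:1][n:3][nH:9][cH:5]2)cc1`. The step drawn here, read from left to right, is a 1,3-dipolar cycloaddition of a nitrile imine to an alkyne.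

Two bonds form, C1-C4 and N9-C5, and they join the two molecules into a five-membered ring whose atoms run C1, N3, N9, C5, C4. The bonds C1-N3 and C4-C5 are drawn triple on the reactant side, and on the product side each of these atom pairs is a pair of ring neighbours. The product has no formal charges. In its ring, the two nitrogen atoms are adjacent, and N9 is the one with the hydrogen atom. The benzene ring stands on C4, whose two ring neighbours are both carbons, and each of these carbons carries a hydrogen atom. The alkyne carbon with the hydrogen atom is the one now bonded to nitrogen.

Each reaction energy is taken between the separate, relaxed molecules of the two sides; the geometries come from B3LYP-D3(BJ)/def2-SVP and stay the same at both levels; electronic energies in the gas phase are used throughout. This step's reaction energy reads -108.0 kcal/mol at M06-2X/def2-TZVP and -111.0 kcal/mol at ωB97M-V/def2-TZVP, a shift of -3.0 kcal/mol. Within the class, over 384 counted steps, the shift has its median at -4.0 kcal/mol; -5.1 kcal/mol to -3.1 kcal/mol holds eight of ten; this step, one of those counted, lies over that span. For a further step of this class, the estimate of the reaction energy at ωB97M-V/def2-TZVP is the value at M06-2X/def2-TZVP less 4.0 kcal/mol, allowing 1.1 kcal/mol, that span's farthest reach from its median; what the margin covers is the shift's spread among the counted steps, not the error of either level. Applied to this step, the rule turns -108.0 kcal/mol into -112.0 kcal/mol (less 4.0 kcal/mol); the calculation at ωB97M-V/def2-TZVP has -111.0 kcal/mol; the difference, 1.0 kcal/mol, is inside the margin; since the margin is the span's longer side, a step beyond the end nearer the median can still lie inside it.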